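What does it take for `C[CH:3]=[C:7]=O` and `CC(C)(C)C[CH:9]=[O:8]` to close to `C[C@H]1C(=O)O[C@H]1CC(C)(C)C`, how high is the climb, and what does the transition state look like?

The forecaster thought at once of the central carbon C7 and judged it strongly electrophilic. It reasoned that the adjacent oxygen would stabilize positive character on that carbon. The forecaster expected the lone pair of O8 to push toward C7 as the strongest interaction. The forecaster pictured C3 as the nucleophilic end of the cumulated system. It reasoned that C3 would have to wait for C9 to become electrophilic enough. The forecaster argued that this would happen only as O8 donated to C7. The forecaster expected a single concerted but asynchronous transition state, with C7-O8 largely formed and C3-C9 still long and barely begun. It reasoned that the barrier should be high because no Lewis acid or polar medium would stabilize the charge separation. The forecaster concluded that the transition state would sit roughly midway and count as central.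

Keep those expectations in mind, and let us go back to what the drawing alone tells us. Partner A is `C[CH:3]=[C:7]=O`, which bears C3 and C7, and partner B is `CC(C)(C)C[CH:9]=[O:8]`, which bears O8 and C9. C3 carries the methyl group and is double-bonded to C7. C9 is the aldehyde carbon, which carries the neopentyl group and is double-bonded to O8. Two bonds form, C3-C9 and C7-O8, while C3-C7 and C9-O8 each drop to a single bond. The drawn product has a four-membered ring with one oxygen in it.

Now the calculation, one question at a time, beginning with the top of the path. The optimised saddle point has a single imaginary frequency of 448i cm-1. Take the carbon-carbon bond that is forming: the structure has C3-C9 measuring 2.36 Å at the transition state. The forecast of 2.35 Å for C3-C9 is 0.01 Å shorter than the calculated value and counts as a hit. Now the carbon-oxygen bond that is forming: the same structure has C7-O8 measuring 1.76 Å. The forecast of 1.85 Å for C7-O8 is 0.09 Å longer than the calculated value and counts as a hit. For comparison, the product end of the path has C3-C9 measuring 1.55 Å at the product end of the path and C7-O8 measuring 1.37 Å.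

Lengths are one measure of progress, and the next measure is bond order; here by bond order is meant the Wiberg bond order in the IAO basis, by charge the IAO charge, at B3LYP-D3(BJ)/def2-SVP. The saddle point has C3-C9 with a bond order of 0.29 at the transition state and C7-O8 with a bond order of 0.45. The two bonds drawn double in the partners stand at C3-C7 with a bond order of 1.39 and C9-O8 with a bond order of 1.38. Set against the whole journey from one end of the path to the other, C3-C9 has made 30% of its change in bond order. In the same way, C7-O8 has made 42% of its change in bond order. The two forming bonds have made 36% of their change in bond order on average. Turning to where the saddle point lies on the path, the blind forecast that the transition state would be central does not hold: the saddle point is early. Along the path the bonds change in one stage. The motion across the top can be read as well: of the stretching of the two forming bonds in the imaginary mode, C7-O8 makes up 79%.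

That leaves the energies, and they need a word of convention. From here on, energies are given in electronic energy at ωB97M-V/def2-TZVP//B3LYP-D3(BJ)/def2-SVP in the gas phase, unless something else is named, and a barrier is counted from the complex of the two partners. A glance at the orbitals of the separate partners comes next: the gap from the HOMO of partner A to the LUMO of partner B at B3LYP-D3(BJ)/def2-SVP, 5.4 eV, is smaller than the gap from the HOMO of partner B to the LUMO of partner A at B3LYP-D3(BJ)/def2-SVP, 5.9 eV. Then there is the price of reshaping each molecule for the encounter. Partner A needs 20.7 kcal/mol of electronic energy to distort partner A into its transition-state shape at B3LYP-D3(BJ)/def2-SVP in the gas phase. Partner B needs 6.2 kcal/mol of electronic energy to distort partner B into its transition-state shape at B3LYP-D3(BJ)/def2-SVP in the gas phase. Once the two are in that shape, the calculation has an electronic interaction energy of -8.1 kcal/mol between the two distorted partners at the transition state at B3LYP-D3(BJ)/def2-SVP in the gas phase. Over the whole path, the ring closure comes with a -29.7 kcal/mol reaction energy in electronic energy between the minima at the two ends of the path at ωB97M-V/def2-TZVP//B3LYP-D3(BJ)/def2-SVP in the gas phase.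

Now to the height of the climb. The calculation also has a barrier in electronic energy above the separated molecules at B3LYP-D3(BJ)/def2-SVP in the gas phase that comes to 18.9 kcal/mol. The climb you asked about comes out as a barrier in electronic energy above the complex of the two partners at ωB97M-V/def2-TZVP//B3LYP-D3(BJ)/def2-SVP in the gas phase that comes to 27.9 kcal/mol. The blind forecast of 32.0 kcal/mol for the barrier in electronic energy above the complex of the two partners at ωB97M-V/def2-TZVP//B3LYP-D3(BJ)/def2-SVP in the gas phase lies 4.1 kcal/mol over the calculated value.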